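Good morning, everyone. Let's start with the drawing, since you can read a lot from it before any energy appears. Here is the step: `C[CH:7]=[N+:8]=[N-:9].CO[C:4](C)=[CH2:1]>>CO[C@@:4]1(C)[C@H:7](C)[N:8]=[N:9][CH2:1]1`. What sits on the reacting atoms? On the diazo side, C7 carries one methyl group and one hydrogen, and it is joined to N8, which is joined to the terminal N9. On the alkene side, C4 carries a methoxy group and a methyl group, and its partner C1 is a methylene end.

Which bonds must change? Two bonds form, C7-C4 and N9-C1. C7-N8 drops to a single bond, and C4-C1 drops to a single bond. Look at what that does to C4: it has no hydrogen, and in the product it is bonded to one oxygen and three carbons. C7 keeps its hydrogen and its methyl group and gains C4 as a neighbour.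

The step drawn here, read from left to right, is a 1,3-dipolar cycloaddition of a diazo compound to an alkene.

The saddle point and the minima on both sides were optimised at B3LYP-D3(BJ)/def2-SVP, and at the saddle point the reacting atoms form a ring of five atoms. Every other level you meet today is a single point on those geometries. So two questions stay open for each level. How high is the barrier? And how far apart in energy are the two sides?

The setting, unless another is named: electronic energy, B3LYP-D3(BJ)/def2-SVP, the gas phase, with a barrier measured from the separated molecules.

Begin where the geometries were found. For the barrier, the calculation gives an 18.7 kcal/mol barrier at B3LYP-D3(BJ)/def2-SVP in the gas phase, in electronic energy, above the separated molecules. The two sides are separated by a reaction energy of -27.2 kcal/mol at B3LYP-D3(BJ)/def2-SVP in the gas phase, in electronic energy, between the separate, relaxed molecules of the two sides.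

Now take the first single point. What does it give you? You get a 24.9 kcal/mol barrier at B3LYP/6-31G(d)//B3LYP-D3(BJ)/def2-SVP in the gas phase, in electronic energy, above the separated molecules. For the two sides, it yields a reaction energy of -23.4 kcal/mol at B3LYP/6-31G(d)//B3LYP-D3(BJ)/def2-SVP in the gas phase, in electronic energy, between the separate, relaxed molecules of the two sides. Set that barrier beside the one you started from: from B3LYP-D3(BJ)/def2-SVP to B3LYP/6-31G(d)//B3LYP-D3(BJ)/def2-SVP the barrier, counted from the separated molecules, rises by 6.2 kcal/mol; both barriers are in electronic energy in the gas phase.

The next single point keeps the basis set of the last one and changes the functional. What comes out now? The barrier here is a 19.7 kcal/mol barrier at M06-2X/6-31G(d)//B3LYP-D3(BJ)/def2-SVP in the gas phase, in electronic energy, above the separated molecules. Across the step, you read a reaction energy of -37.8 kcal/mol at M06-2X/6-31G(d)//B3LYP-D3(BJ)/def2-SVP in the gas phase, in electronic energy, between the separate, relaxed molecules of the two sides.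

One level remains, and both its functional and its basis set are new to us. What does the same saddle point give there? Computed on those geometries, the answer is a 24.5 kcal/mol barrier at ωB97X-D/def2-TZVP//B3LYP-D3(BJ)/def2-SVP in the gas phase, in electronic energy, above the separated molecules. The two sides stand at a reaction energy of -30.7 kcal/mol at ωB97X-D/def2-TZVP//B3LYP-D3(BJ)/def2-SVP in the gas phase, in electronic energy, between the separate, relaxed molecules of the two sides. Again, put that barrier beside your starting point: from B3LYP-D3(BJ)/def2-SVP to ωB97X-D/def2-TZVP//B3LYP-D3(BJ)/def2-SVP the barrier, counted from the separated molecules, rises by 5.8 kcal/mol; both barriers are in electronic energy in the gas phase.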